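The ring of `O=[S:1]1(=O)[CH2:2][CH:6]=[CH:4][C@H:7]1c1ccccc1Cl` has five atoms: S1, C2, C6, C4 and C7. S1 carries two oxygens and is bonded to both C2 and C7. C2 is a bare methylene end, C7 carries a hydrogen and an ortho-chlorophenyl group, and C6 and C4 share the ring's double bond. In the step, C2-S1 and C7-S1 break. Then C6-C4 drops to a single bond, and C2-C6 and C4-C7 rise to double bonds. The products are sulfur dioxide and the diene `C=C/C=C\c1ccccc1Cl`.

What kind of climb should this be? The forecaster pictured a cheletropic loss of sulfur dioxide in one concerted event. It reasoned that this six-electron process would run in an allowed mode. The forecaster expected the aryl group on C7 to ease the barrier relative to the unsubstituted parent, since it would stabilise radical-like character at that carbon and conjugate with the new diene.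

What should the two sides cost? The forecaster reasoned that two sigma bonds to sulfur would be traded for one further sulfur-oxygen interaction and one carbon-carbon pi bond, but was mistaken about the sulfur, which keeps its existing bonds to oxygen and gains a lone pair instead. It expected the electronic balance to lie uphill.

How high is the climb? Unless something else is named, an energy here is an electronic energy at ωB97M-V/def2-TZVP on geometries from B3LYP-D3(BJ)/def2-SVP in the gas phase, and a barrier is counted from the reactant at its lowest located minimum. On that count the calculation arrives at a 33.3 kcal/mol barrier in electronic energy above the reactant at its lowest located minimum at ωB97M-V/def2-TZVP//B3LYP-D3(BJ)/def2-SVP in the gas phase. The blind forecast of 33.0 kcal/mol for the barrier in electronic energy above the reactant at its lowest located minimum at ωB97M-V/def2-TZVP//B3LYP-D3(BJ)/def2-SVP in the gas phase was 0.3 kcal/mol too low, which counts as a hit.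

And the balance of the two sides? The step comes out with a 15.3 kcal/mol reaction energy in electronic energy between the separate, relaxed molecules of the two sides at ωB97M-V/def2-TZVP//B3LYP-D3(BJ)/def2-SVP in the gas phase. The blind forecast of 6.0 kcal/mol for the reaction energy in electronic energy between the separate, relaxed molecules of the two sides at ωB97M-V/def2-TZVP//B3LYP-D3(BJ)/def2-SVP in the gas phase was 9.3 kcal/mol too low.

Where else can the count of the climb start? The path has a minimum of its own at its reactant end, and from there the calculation has a 33.3 kcal/mol barrier in electronic energy above the minimum at the reactant end of the path at ωB97M-V/def2-TZVP//B3LYP-D3(BJ)/def2-SVP in the gas phase.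

What does the choice of level do to the same saddle point? On the geometries optimised at B3LYP-D3(BJ)/def2-SVP, the saddle point's and those of the minima on both sides, the barrier in electronic energy above the reactant at its lowest located minimum in the gas phase comes to 18.1 kcal/mol at B3LYP-D3(BJ)/def2-SVP, 25.7 kcal/mol at PBE0-D3(BJ)/def2-SVP, 31.0 kcal/mol at PBE0-D3(BJ)/def2-TZVP, 27.6 kcal/mol at ωB97X-D/def2-SVP and 33.3 kcal/mol at ωB97M-V/def2-TZVP. Each alternative can also be read as a shift from the geometry's own level. In the first comparison, set against B3LYP-D3(BJ)/def2-SVP, PBE0-D3(BJ)/def2-SVP//B3LYP-D3(BJ)/def2-SVP raises the barrier, counted from the reactant at its lowest located minimum, by 7.5 kcal/mol, both in electronic energy in the gas phase. In the second, set against B3LYP-D3(BJ)/def2-SVP, ωB97X-D/def2-SVP//B3LYP-D3(BJ)/def2-SVP raises the barrier, counted from the reactant at its lowest located minimum, by 9.5 kcal/mol, both in electronic energy in the gas phase. In the third, set against B3LYP-D3(BJ)/def2-SVP, PBE0-D3(BJ)/def2-TZVP//B3LYP-D3(BJ)/def2-SVP raises the barrier, counted from the reactant at its lowest located minimum, by 12.8 kcal/mol, both in electronic energy in the gas phase.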